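The bonds to find in `[H]/N=C(/N)[CH2:9]/[C:1]([OH:2])=[CH:5]/C>>[H]/N=C(/N)[CH2:9][CH:5](C)/[C-:1]=[O+:2]/[H]` are C9-C5, which has to be made, and C9-C1, which has to be broken. The bonds that change in this step: a carbon-carbon bond forms, a carbon-carbon bond breaks, a carbon-oxygen single bond becomes a double bond and a carbon-carbon double bond becomes a single bond; the members of its class, steps that start from one molecule, drawn from a public data set and recomputed here, share this pattern. Of a structure only the changing bonds, and which of them have an atom in common, decide on membership; 10 non-hydrogen atoms is the largest member's size.

The reactant is an open-chain enol. C1 carries the hydroxyl oxygen O2 and is double-bonded to C5, and C5 carries one hydrogen and a methyl group. C1 also holds the methylene carbon C9, whose other substituent is an amidine carbon bearing an imine nitrogen with its hydrogen and an amino nitrogen. Nothing in this molecule carries a formal charge. In the step, C9 takes its amidine group with it from C1 across to the neighbouring C5. C1-C5 drops to a single bond and C1-O2 rises to a double bond. At the saddle point C9, C1 and C5 form a three-membered ring, with O2 outside it. New in the product is the bond that gives C5 four single-bonded partners: C9, C1, the methyl group and its hydrogen. C1 now bears C5 and O2 alone, with a formal negative charge, and O2 bears the hydroxyl hydrogen and a formal positive charge.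

On geometries from B3LYP-D3(BJ)/def2-SVP throughout: electronic energies in the gas phase, with barriers from the minimum at the reactant end of the path. The barrier of this step: 79.7 kcal/mol at B3LYP/def2-SVP; 79.1 kcal/mol at B3LYP-D3(BJ)/def2-SVP; the move, -0.6 kcal/mol. The class's own record, 73 steps computed alike: a median move of -0.4 kcal/mol, eight of ten from -0.9 kcal/mol to +0.3 kcal/mol: this step lies inside that span. The class's median move is small, -0.4 kcal/mol, so it is the allowance that counts; for a next step computed alike expect the barrier at B3LYP-D3(BJ)/def2-SVP within 0.7 kcal/mol of its barrier at B3LYP/def2-SVP plus the class's median: of the steps counted, eight of ten or more bear that out. On this step itself the barrier at B3LYP/def2-SVP lies 0.6 kcal/mol from the one at B3LYP-D3(BJ)/def2-SVP; the median added brings it to 79.3 kcal/mol, 0.2 kcal/mol away: within the allowance. This step is itself among the 73 steps counted.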